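In `CO[c:1]1[cH:6][cH:5]o[cH:7]1` the methoxy group stands on C1, and C1 is bonded to C6 and to C7. C5 and C7 each carry a hydrogen and each are bonded to the ring oxygen; C7 lies next to C1, whereas C5 lies next to C6. In `C/[N:3]=[CH:2]/C1CC1` a methyl group stands on N3 and a cyclopropyl group on C2, the two ends of the carbon-nitrogen double bond.

Two bonds form in every path, and the reacting ends can be paired in two ways. The para paths join C5 to C2 and C7 to N3, as in the endo case `CO[c:1]1[cH:6][cH:5]o[cH:7]1.C/[N:3]=[CH:2]/C1CC1>>CO[C:1]1=[CH:6][C@@H:5]2O[C@H:7]1[N:3](C)[C@@H:2]2C1CC1`. The meta paths join C7 to C2 and C5 to N3, as in the endo case `CO[c:1]1[cH:6][cH:5]o[cH:7]1.C/[N:3]=[CH:2]/C1CC1>>CO[C:1]1=[CH:6][C@H:5]2O[C@@H:7]1[C@@H:2](C1CC1)[N:3]2C`. Each pairing occurs in an endo and an exo form, with the cyclopropyl group as the reference. In the same step C2-N3 drops to a single bond and C6-C1 rises to a double bond.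

From the structures the forecaster reasoned that the methoxy group would push electron density mainly onto C7. It reasoned that C7 would be the most nucleophilic atom of the furan and that C2 would be the electrophilic end of the imine. The forecaster expected that the best matched pairing would join C7 with C2 and C5 with N3. Both para paths should then lie above the meta paths. The forecaster reasoned that no carbonyl-type group would give endo stabilization. The exo approach should keep the cyclopropyl group away from the furan ring and should lie slightly lower within each pairing. The separation between the pairings should exceed the separation between endo and exo.

What follows is electronic energy at ωB97M-V/def2-TZVP on geometries from B3LYP-D3(BJ)/def2-SVP in the gas phase, with each barrier counted from the separated molecules, wherever nothing else is named. As for the four barriers, the blind forecast that the barriers would rise in the order the exo meta path, the endo meta path, the exo para path and the endo para path holds as far as the calculation tells them apart: in rising order of the barrier in electronic energy above the separated molecules at ωB97M-V/def2-TZVP//B3LYP-D3(BJ)/def2-SVP in the gas phase: the exo meta path, 26.1 kcal/mol; the endo meta path, 27.2 kcal/mol, and the exo para path, 27.6 kcal/mol, about the same; the endo para path, 30.9 kcal/mol.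

The bond orders are of Wiberg's kind, in the IAO basis, at B3LYP-D3(BJ)/def2-SVP. The calculation locates 1.98 Å for C5-C2 and 2.08 Å for C7-N3 at the transition state of the endo para path. Here C5-C2 has covered 56% of the way to its product bond order, and C7-N3 has covered 43% of the way to its product bond order. The optimised geometry of the other endo form has 2.05 Å for C7-C2 and 2.02 Å for C5-N3 at the transition state of the endo meta path. There C7-C2 has covered 52% of the way to its product bond order, and C5-N3 has covered 46% of the way to its product bond order. The exo forms present the same questions, beginning with 2.02 Å for C5-C2 and 2.05 Å for C7-N3 at the transition state of the exo para path. In this geometry C5-C2 has covered 52% of the way to its product bond order, and C7-N3 has covered 44% of the way to its product bond order. Then comes 1.99 Å for C7-C2 and 2.08 Å for C5-N3 at the transition state of the exo meta path. At this point C7-C2 has covered 53% of the way to its product bond order, and C5-N3 has covered 42% of the way to its product bond order. The transition state is central in all four paths.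

Within the meta pairing, the exo meta path is favoured over the endo meta path, of the paths computed, and the barrier in electronic energy above the separated molecules at ωB97M-V/def2-TZVP//B3LYP-D3(BJ)/def2-SVP in the gas phase of the exo meta path lies 1.1 kcal/mol below that of the endo meta path. Across the two pairings on the exo side, the barrier in electronic energy above the separated molecules at ωB97M-V/def2-TZVP//B3LYP-D3(BJ)/def2-SVP in the gas phase of the exo meta path lies 1.5 kcal/mol below that of the exo para path. The series covers a range of 4.8 kcal/mol between the lowest and the highest value of the barrier in electronic energy above the separated molecules at ωB97M-V/def2-TZVP//B3LYP-D3(BJ)/def2-SVP in the gas phase in the series. On the product side, in rising order of the reaction energy in electronic energy between the separate, relaxed molecules of the two sides at ωB97M-V/def2-TZVP//B3LYP-D3(BJ)/def2-SVP in the gas phase: the exo para path, -8.0 kcal/mol, and the endo meta path, -7.7 kcal/mol, and the endo para path, -7.3 kcal/mol, and the exo meta path, -7.1 kcal/mol, about the same.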